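`C[Si](C)(C)[N:6]=[N+:3]=[N-:9].C/[CH:8]=[CH:7]\OC(F)(F)F`

The forecaster thought at once of the oxygen attached to C7. The step on our board is `C[Si](C)(C)[N:6]=[N+:3]=[N-:9].C/[CH:8]=[CH:7]\OC(F)(F)F>>C[Si](C)(C)[N:6]1[N:3]=[N:9][C@H:7](OC(F)(F)F)[C@@H:8]1C`.

As drawn, from left to right, this step is a 1,3-dipolar cycloaddition of an azide to an alkene.

Partner A is `C[Si](C)(C)[N:6]=[N+:3]=[N-:9]`, which bears N3, N6 and N9, and partner B is `C/[CH:8]=[CH:7]\OC(F)(F)F`, which bears C7 and C8.

Let us read the drawing slowly, from left to right, and keep every atom in view. In partner A the trimethylsilyl group sits on N6, N3 is the middle atom of the chain, and N9 is the bare atom at its far end. In partner B the two carbons of the double bond carry different groups: C8 has the methyl group and C7 has the trifluoromethoxy group. On the right of the arrow we find a ring of five atoms, made up of N6, N3, N9, C7 and C8. Two bonds form, N6-C8 and N9-C7. C8-C7 drops to a single bond, and so does N6-N3.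

Now we go back to that oxygen. The forecaster reasoned that it would push electron density onto C8 and make that carbon the nucleophilic end. The forecaster argued that the three fluorines would pull density away from the oxygen and that the alkene would be only weakly activated. It mistook N6 for the more electrophilic end, which in an azide is the terminal nitrogen, here N9, and so reasoned that N6 would reach for C8 and N9 would close onto C7. The forecaster expected the weak donor to set the height of the barrier above the complex. The forecaster expected N6-C8 to be the shorter and more advanced of the two forming bonds at the saddle point, and expected N9-C7 to lag. Both distances should stay well beyond a full bond, and the forecaster concluded that the transition state would be central, neither early nor late.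

Now we turn to the calculation, and we begin at the saddle point, which carries a single imaginary frequency of 454i cm-1. The path has a single stage.

How long are the two forming bonds at the top of the climb? We take them one at a time. The optimised structure has N6-C8 at 2.11 Å at the transition state.

The forecast of 2.15 Å for N6-C8 is 0.04 Å longer than the calculated value and counts as a hit.

The other forming bond, at C7, comes in with N9-C7 at 2.10 Å.

The forecast of 2.32 Å for N9-C7 is 0.22 Å longer than the calculated value.

For scale, we write beside them N6-C8 at 1.47 Å at the product end of the path and N9-C7 at 1.47 Å.

We add a convention to the board: the charges are IAO charges and the bond orders are of Wiberg's kind, in the IAO basis, at B3LYP-D3(BJ)/def2-SVP. What do the bonds themselves look like at the saddle point? The new bonds stand at an N6-C8 bond order of 0.36 at the transition state and an N9-C7 bond order of 0.39. Inside the two partners the calculation has an N6-N3 bond order of 1.46, a C8-C7 bond order of 1.48 and an N3-N9 bond order of 2.06.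

What does the motion through the saddle point look like? N6-C8 makes up 42% of the stretching of the two forming bonds in the imaginary mode, and N9-C7 makes up 58% of the stretching of the two forming bonds in the imaginary mode. The structure carries a synchronicity of 0.99 at the transition state, and along the path N9-C7 and N6-C8 change together.

How far has each new bond come? N6-C8 has made 38% of its change in bond order at the transition state, and N9-C7 has made 39% of its change in bond order. On average the two forming bonds stand at 38% of their change in bond order.

The blind forecast that the transition state would be central does not hold: the saddle point is early.

Let us now write the frontier levels side by side. For one partner we note the HOMO of partner A at -7.1 eV at B3LYP-D3(BJ)/def2-SVP and the LUMO of partner A at 0.0 eV at B3LYP-D3(BJ)/def2-SVP, and for the other the HOMO of partner B at -7.0 eV at B3LYP-D3(BJ)/def2-SVP and the LUMO of partner B at 0.2 eV at B3LYP-D3(BJ)/def2-SVP. Across the pair, the gap from the HOMO of partner A to the LUMO of partner B at B3LYP-D3(BJ)/def2-SVP, 7.3 eV, is larger than the gap from the HOMO of partner B to the LUMO of partner A at B3LYP-D3(BJ)/def2-SVP, 7.0 eV.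

Energies are the next thing on the board, and they need their own convention: what follows is electronic energy at ωB97M-V/def2-TZVP on geometries from B3LYP-D3(BJ)/def2-SVP in the gas phase, with each barrier counted from the complex of the two partners, wherever nothing else is named. Across the whole step we write down a reaction energy that comes to -19.2 kcal/mol between the minima at the two ends of the path, in electronic energy at ωB97M-V/def2-TZVP//B3LYP-D3(BJ)/def2-SVP in the gas phase.

Two continuum treatments go up next. At B3LYP-D3(BJ)/def2-SVP, in electronic energy, the SMD (solvation model based on density) continuum model of toluene in place of the gas phase moves the barrier, counted from the complex of the two partners, by 0.9 kcal/mol: the two values count as about the same. At B3LYP-D3(BJ)/def2-SVP, in electronic energy, the SMD (solvation model based on density) continuum model of acetonitrile in place of the gas phase lowers the barrier, counted from the complex of the two partners, by 1.3 kcal/mol.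

The height of the climb across the functionals takes up the end of our board.

Keeping the structures of the saddle point and of the minima on both sides as B3LYP-D3(BJ)/def2-SVP gave them, the barrier in electronic energy above the complex of the two partners in the gas phase is 27.0 kcal/mol at B3LYP-D3(BJ)/def2-SVP, 25.5 kcal/mol at B3LYP-D3(BJ)/6-31G(d), 32.4 kcal/mol at M06-2X/def2-TZVP, 28.1 kcal/mol at PBE0-D3(BJ)/def2-TZVP and 30.4 kcal/mol at ωB97M-V/def2-TZVP.

The blind forecast of 24.0 kcal/mol for the barrier in electronic energy above the complex of the two partners at ωB97M-V/def2-TZVP//B3LYP-D3(BJ)/def2-SVP in the gas phase lies 6.4 kcal/mol under the calculated value.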